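Look at the groups on the reacting atoms in this step, as drawn: `C[C@H:2]1[CH:7]=[CH:5][C@@H:4]1C>>C/[CH:2]=[CH:7]/[CH:5]=[CH:4]/C`. As drawn, from left to right, this step is an electrocyclic ring opening of a cyclobutene. What do you see on the left? One methyl group sits on C2, another sits on C4, and each of these two carbons also carries one hydrogen. Neither C7 nor C5 has a substituent beyond its one hydrogen. The stereo marks place the two methyl groups trans to each other across the ring. Now count that ring: C2, C7, C5 and C4 make four members, and these four carbons are all the reacting atoms there are. Which bonds join them? C2-C4 is a single bond between the two carbons with the methyl groups, C2-C7 is a single bond, C7-C5 is the double bond of the ring, and C5-C4 is a single bond. The bonds to the methyl groups stand unchanged on both sides of the arrow, so you can leave them aside. What happens to the four ring bonds? C2-C4 breaks, and the ring is gone. C2-C7 rises to a double bond, C5-C4 rises to a double bond, and C7-C5 drops to a single bond. On the right you have an open chain of six carbons. C2 and C4 are now doubly bonded carbons, each still bearing its methyl group and one hydrogen, and both new double bonds are drawn trans. Both barriers count from the reactant at its lowest located minimum, at B3LYP-D3(BJ)/def2-SVP in the gas phase, with geometries and harmonic frequencies of that level; in this class one molecule passes through the saddle point. The energy that vibrations keep at absolute zero, the zero-point energy, differs between starting point and saddle point: that difference is added. 31.3 kcal/mol in electronic energy, 29.0 kcal/mol with zero-point energy: a correction of -2.3 kcal/mol. 208 reactions of the class are counted: their median correction is -1.8 kcal/mol, and four of five run from -2.1 kcal/mol to -1.6 kcal/mol. A margin of 0.3 kcal/mol around the electronic barrier less 1.8 kcal/mol took in at least four in five of these reactions: keep it for a further reaction. What the median correction gives here, 29.5 kcal/mol, misses the computed 29.0 kcal/mol by 0.5 kcal/mol: outside the margin.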